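How high is the barrier of this step, and how far does the number differ from one level of theory to another?

Let us start with the drawing, because the structures tell us a good deal before any energy enters: `o1[cH:6][cH:8][cH:2][cH:3]1.FC(F)(F)/[N:7]=[CH:1]/c1ccccc1>>FC(F)(F)[N:7]1[C@H:3]2O[C@H:6]([CH:8]=[CH:2]2)[C@H:1]1c1ccccc1`. On the left stands a five-membered ring with one oxygen atom. C3 and C6 are the two ring carbons bonded to that oxygen, and each of them carries one hydrogen. C2 and C8 lie between them on the other side of the ring. In the second molecule, N7 carries the trifluoromethyl group and C1 carries the phenyl group and one hydrogen.

Now read across the arrow. Two bonds form: C6-C1 and C3-N7. C1-N7 drops to a single bond, as do C6-C8 and C2-C3, and C8-C2 rises to a double bond. As drawn, from left to right, this step is a hetero-Diels-Alder reaction of a diene with a heterodienophile. At the saddle point the reacting atoms form a ring of six atoms, and its shape is exo.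

The saddle point and the minima on both sides were optimised at B3LYP-D3(BJ)/def2-SVP. Every other level here is a single point on those geometries. So we have three questions to ask. How high is the barrier at the geometry's own level? What do the other levels give for it? And what do they give for the reaction energy?

The level is B3LYP-D3(BJ)/def2-SVP in the gas phase, the energies are given in electronic energy and a barrier is counted from the separated molecules, unless something else is named. For the saddle point, the calculation arrives at a barrier that comes to 20.8 kcal/mol in electronic energy above the separated molecules at B3LYP-D3(BJ)/def2-SVP in the gas phase. The first single point yields a barrier that comes to 20.9 kcal/mol in electronic energy above the separated molecules at ωB97X-D/def2-SVP//B3LYP-D3(BJ)/def2-SVP in the gas phase. The second single point yields a barrier that comes to 22.9 kcal/mol in electronic energy above the separated molecules at ωB97X-D/6-311+G(d,p)//B3LYP-D3(BJ)/def2-SVP in the gas phase.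

Now look at the two ends of the reaction, leaving the saddle point aside. The optimised structures have a 1.2 kcal/mol reaction energy in electronic energy between the separate, relaxed molecules of the two sides at B3LYP-D3(BJ)/def2-SVP in the gas phase. The first single point brings a -5.3 kcal/mol reaction energy in electronic energy between the separate, relaxed molecules of the two sides at ωB97X-D/def2-SVP//B3LYP-D3(BJ)/def2-SVP in the gas phase. The second brings a -1.8 kcal/mol reaction energy in electronic energy between the separate, relaxed molecules of the two sides at ωB97X-D/6-311+G(d,p)//B3LYP-D3(BJ)/def2-SVP in the gas phase.

Finally, let us set each barrier beside the one from the geometry's own level, taking the levels in the same order. In electronic energy in the gas phase, the change from B3LYP-D3(BJ)/def2-SVP to ωB97X-D/def2-SVP//B3LYP-D3(BJ)/def2-SVP moves the barrier, counted from the separated molecules, by 0.1 kcal/mol: the two values count as about the same. For the remaining level, in electronic energy in the gas phase, the change from B3LYP-D3(BJ)/def2-SVP to ωB97X-D/6-311+G(d,p)//B3LYP-D3(BJ)/def2-SVP raises the barrier, counted from the separated molecules, by 2.1 kcal/mol.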